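A methyl group and a methoxy-bearing aryl ring sit next to the reacting atoms in the reaction as drawn: `COc1ccccc1[C:7]1=[CH:3][C@@H:9](C)[C:4](=[O:2])[CH2:8]1>>COc1ccccc1[C:7](/[CH:3]=[CH:9]\C)=[CH2:8].[C-:4]#[O+:2]`. The step drawn here, read from left to right, is a cheletropic loss of carbon monoxide from a cyclic ketone to a diene. The reactant is built on a five-membered carbon ring with one ring double bond and one ketone. Its carbonyl carbon C4 has two ring neighbours: C9, which bears the methyl group and one hydrogen and is the drawn stereocentre, and C8, a methylene carbon. C8 is bonded to C7, which carries the aryl ring, and the methoxy group of that ring stands ortho to C7. C7 is doubly bonded to C3, a carbon with one hydrogen, and C3 is bonded to C9. In the step as drawn, the C9-C4 and C8-C4 bonds break, and C4 departs with O2 as carbon monoxide. The C4-O2 bond is drawn double in the reactant and triple in the small product. C3-C9 rises to a double bond, C7-C8 rises to a double bond, and C3-C7 drops to a single bond. The larger product is an open-chain diene with a methylene end at C8. Its C3-C9 double bond is drawn with C7 and the methyl group on the same side, and C9 has lost its stereocentre. The aryl ring stands on C7, the internal diene carbon between C8 and C3. All barriers rest on electronic energies from B3LYP-D3(BJ)/def2-SVP; each barrier stands above the reactant at its lowest located minimum; no structure was relaxed in a solvent model: each such model acts on the gas-phase geometries as they are. In a conductor-like polarizable continuum model of acetonitrile this step's barrier is 61.1 kcal/mol; in the SMD (solvation model based on density) continuum model of acetonitrile it is 62.5 kcal/mol: a change of +1.4 kcal/mol. In the class as counted, 453 steps, eight of ten shifts lie from +1.0 kcal/mol to +2.1 kcal/mol, around a median of +1.3 kcal/mol; this step is one of the counted; it lies within that span. With a further step of the class in view, add 1.3 kcal/mol to its barrier in the conductor-like model of acetonitrile to estimate the one in the SMD model of acetonitrile; that estimate has a margin of 0.8 kcal/mol (so far does the span reach from its median); no error of a continuum model is in that margin, only the spread of the shift; the margin of this class is larger than half of its median shift (0.8 kcal/mol against 1.3 kcal/mol): in eight of ten counted steps the barrier shifts the same way, by +1.0 kcal/mol at one end and +2.1 kcal/mol at the other. For the step at hand, 61.1 kcal/mol plus 1.3 kcal/mol gives 62.4 kcal/mol, and the calculation in the SMD model of acetonitrile has 62.5 kcal/mol, and that leaves 0.1 kcal/mol, inside the margin; with nothing added the gap would be 1.4 kcal/mol.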